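The bonds to be made in `C[C:7](=[CH2:4])[C:8](C)=[CH2:1].C1CC1[C:2](C1CC1)=[S:3]>>C[C:7]1=[C:8](C)[CH2:1][S:3][C:2](C2CC2)(C2CC2)[CH2:4]1` are C4-C2 and C1-S3, and each of them joins one molecule to the other.

The step drawn here, read from left to right, is a hetero-Diels-Alder reaction of a diene with a thiocarbonyl compound.

What does each molecule bring to these bonds? The diene `[CH2:4]=[C:7](C)[C:8](=[CH2:1])C` is a chain of four carbons, C4, C7, C8 and C1, with double bonds at C4-C7 and C8-C1 and a single bond at C7-C8. Its ends C1 and C4 are methylene carbons, and C7 and C8 each bear a methyl group. The thiocarbonyl compound `[S:3]=[C:2](C1CC1)C1CC1` has its double bond at C2-S3, and C2 bears two cyclopropyl rings.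

Which drawn bonds change their order? C4-C7, C8-C1 and C2-S3 each drop to a single bond, and C7-C8 rises to a double bond.

What is new in the product? The product `C[C:8]1=[C:7](C)[CH2:4][C:2](C2CC2)(C2CC2)[S:3][CH2:1]1` holds a six-membered ring of five carbons and S3. C2 now bears S3, C4 and the two cyclopropyl rings, and S3 links C2 to C1.

Geometries from B3LYP-D3(BJ)/def2-SVP; on them electronic energies in the gas phase, barriers from the separated molecules. This step's barrier is 8.9 kcal/mol at B3LYP-D3(BJ)/def2-SVP and 15.8 kcal/mol at ωB97M-V/def2-TZVP: it moves by +6.9 kcal/mol. The moves of 148 steps computed alike in its class have the median +6.1 kcal/mol; eight of ten moves range from +3.9 kcal/mol to +7.2 kcal/mol: this step lies inside that span. For a next step of this class computed alike, add the class's median to its barrier at B3LYP-D3(BJ)/def2-SVP and allow 2.2 kcal/mol either way for the barrier at ωB97M-V/def2-TZVP: it held in eight of ten or more of these steps. Taken as it is, this step's barrier at B3LYP-D3(BJ)/def2-SVP misses the one at ωB97M-V/def2-TZVP by 6.9 kcal/mol; adding the median gives 15.0 kcal/mol and leaves 0.8 kcal/mol: within the allowance. The 148 steps counted include this step.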